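The question is what can happen when `N#C[c:8]1[cH:7][cH:9]o[cH:5]1` meets `[CH2:2]=[CH:1]C(=O)OC`: which bonds can form, and what does the calculation say about the transition states and barriers of the rival paths?

All four paths start from these same two structures, and they differ in the pairing of the atoms and in the name of the approach. In the furan ring the cyano group stands on C8, and C7 lies next to it. The two carbons attached to the ring oxygen are C5, next to C8, and C9, next to C7. In the alkene partner, C1 carries the ester group and C2 is the methylene end. Two bonds form on every path. The para paths join C9 to C1 and C5 to C2, as in `N#C[c:8]1[cH:7][cH:9]o[cH:5]1.COC(=O)[CH:1]=[CH2:2]>>COC(=O)[C@H:1]1[C@@H:9]2O[C@@H:5]([C:8](C#N)=[CH:7]2)[CH2:2]1`. The meta paths join C9 to C2 and C5 to C1, as in `N#C[c:8]1[cH:7][cH:9]o[cH:5]1.COC(=O)[CH:1]=[CH2:2]>>COC(=O)[C@H:1]1[C@H:5]2O[C@H:9]([CH:7]=[C:8]2C#N)[CH2:2]1`. In the same step C7-C8 gains double-bond character and C1-C2 drops to a single bond. Each pairing comes in an endo and an exo form, and on all four paths the reacting atoms form a ring of six atoms at the transition state.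

Three things are open. How far apart are the reacting atoms at each transition state? How high is each barrier? Which of the two new bonds has come further?

Some conventions come first: charges are IAO charges and bond orders are Wiberg bond orders in the IAO basis, at B3LYP-D3(BJ)/def2-SVP. Now the distances across the two new bonds. The para pairing shows 2.42 Å for C9-C1 and 1.91 Å for C5-C2 at the transition state of the endo para path, and its exo form shows 2.39 Å for C9-C1 and 1.93 Å for C5-C2 at the transition state of the exo para path. The meta pairing shows 2.03 Å for C9-C2 and 2.20 Å for C5-C1 at the transition state of the exo meta path, and its endo form shows 2.00 Å for C9-C2 and 2.24 Å for C5-C1 at the transition state of the endo meta path.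

Next come the heights of these four structures. Barriers are counted from the separated molecules; unless something else is named they are given in electronic energy, in the gas phase, at ωB97M-V/def2-TZVP//B3LYP-D3(BJ)/def2-SVP. The calculation gives an 18.5 kcal/mol barrier in electronic energy above the separated molecules at ωB97M-V/def2-TZVP//B3LYP-D3(BJ)/def2-SVP in the gas phase on the endo para path. The exo partner has a 19.3 kcal/mol barrier in electronic energy above the separated molecules at ωB97M-V/def2-TZVP//B3LYP-D3(BJ)/def2-SVP in the gas phase on the exo para path. The meta pairing brings a 19.6 kcal/mol barrier in electronic energy above the separated molecules at ωB97M-V/def2-TZVP//B3LYP-D3(BJ)/def2-SVP in the gas phase on the exo meta path. Its endo form shows a 17.6 kcal/mol barrier in electronic energy above the separated molecules at ωB97M-V/def2-TZVP//B3LYP-D3(BJ)/def2-SVP in the gas phase on the endo meta path.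

Set the two endo paths side by side: the barrier in electronic energy above the separated molecules at ωB97M-V/def2-TZVP//B3LYP-D3(BJ)/def2-SVP in the gas phase of the endo para path and that of the endo meta path lie 0.9 kcal/mol apart, which counts as about the same. For this pair, the endo meta path and the endo para path lie too close to name a winner. Within the meta pairing, the barrier in electronic energy above the separated molecules at ωB97M-V/def2-TZVP//B3LYP-D3(BJ)/def2-SVP in the gas phase on the exo meta path, 19.6 kcal/mol, is higher than that on the endo meta path, 17.6 kcal/mol. Within the para pairing, the barrier in electronic energy above the separated molecules at ωB97M-V/def2-TZVP//B3LYP-D3(BJ)/def2-SVP in the gas phase on the exo para path, 19.3 kcal/mol, and that on the endo para path, 18.5 kcal/mol, are about the same. Across the two pairings, the barrier in electronic energy above the separated molecules at ωB97M-V/def2-TZVP//B3LYP-D3(BJ)/def2-SVP in the gas phase on the endo meta path, 17.6 kcal/mol, is lower than that on the exo para path, 19.3 kcal/mol. The four paths span a range of 2.0 kcal/mol between the lowest and the highest value of the barrier in electronic energy above the separated molecules at ωB97M-V/def2-TZVP//B3LYP-D3(BJ)/def2-SVP in the gas phase in the series.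

What sets the transition states apart? Take the para structures: at the transition state of the endo para path, C9-C1 is less advanced than C5-C2. In the exo form, C5-C2 is further along than C9-C1 at the transition state of the exo para path. How do the two distances stand in the meta pairing? C9-C2 at the transition state of the exo meta path, 2.03 Å, is shorter than C5-C1, 2.20 Å. In the endo form, C5-C1 at the transition state of the endo meta path, 2.24 Å, is longer than C9-C2, 2.00 Å. And where on the path do these saddle points stand? The transition state is central in all four paths.

Now the products. The endo para path gives `COC(=O)[C@@H]1C[C@H]2O[C@@H]1C=C2C#N`, the exo para path gives `COC(=O)[C@@H]1C[C@@H]2O[C@H]1C=C2C#N`, the exo meta path gives `COC(=O)[C@@H]1C[C@H]2C=C(C#N)[C@@H]1O2`, and the endo meta path gives `COC(=O)[C@H]1C[C@H]2C=C(C#N)[C@@H]1O2`. In rising order of the reaction energy in electronic energy between the separate, relaxed molecules of the two sides at ωB97M-V/def2-TZVP//B3LYP-D3(BJ)/def2-SVP in the gas phase: the endo meta path, -16.0 kcal/mol; the endo para path, -14.8 kcal/mol, and the exo meta path, -14.5 kcal/mol, and the exo para path, -14.5 kcal/mol, about the same.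

The optimised geometries carry energies of their own. For the two endo paths, there the calculation has a 13.5 kcal/mol barrier in electronic energy above the separated molecules at B3LYP-D3(BJ)/def2-SVP in the gas phase on the endo meta path. Beside it stands a 13.6 kcal/mol barrier in electronic energy above the separated molecules at B3LYP-D3(BJ)/def2-SVP in the gas phase on the endo para path.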